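Study notes: nitro alkene plus a three-atom partner. Start with what sits where. `O=[N+]([O-])[C:8]1=[CH:3]CCCC1` is a six-membered carbon ring with one double bond, between C8 and C3. C8 bears the nitro group and has no hydrogen; C3 bears one hydrogen. Each of the two is also joined to a ring methylene, and the remaining ring atoms are methylenes too. The partner is `[CH:1]#[N+:9][NH-:7]`, an open chain of three heavy atoms: C1 with one hydrogen at one end, N7 with one hydrogen and a formal negative charge at the other, and N9 with a formal positive charge in the middle. C1 and N9 are drawn with a triple bond.

Both ends of the chain have to reach the two alkene carbons, and there are two ways to pair them. Path one goes by the name nitro-bearing carbon at nitrogen: `[CH:1]#[N+:9][NH-:7].O=[N+]([O-])[C:8]1=[CH:3]CCCC1>>O=[N+]([O-])[C@:8]12CCCC[C@H:3]1[CH:1]=[N:9][NH:7]2`. Here C1-C3 forms and N7-C8 forms, so the nitro-bearing C8 ends up bonded to N7. Path two goes by the name nitro-bearing carbon at carbon and ends in `O=[N+]([O-])[C@:8]12[CH:1]=[N:9][NH:7][C@H:3]1CCCC2`. Here C1-C8 forms and N7-C3 forms, so C8 ends up bonded to C1 and the carbon with the hydrogen ends up bonded to N7. Either way C1, N9, N7, C3 and C8 close a new five-membered ring fused to the six-membered one. Either way C3-C8 drops to a single bond, and a double bond stays between C1 and N9. No hydrogen moves in either path: C1, C3 and N7 each keep theirs as drawn.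

The forecaster reasoned that the nitro group would pull density out of the double bond and leave C3 the most electron-poor position. It reasoned that C1 would carry the larger share of the frontier density, and that the best first contact would pair C1 with C3. The forecaster thought that the slimmer nitrogen end would suit the substituted C8, and that the carbon end would reach the more open C3. The forecaster expected that the nitro-bearing carbon at nitrogen path would have the lower barrier.

Unless something else is named, an energy here is an electronic energy at ωB97M-V/def2-TZVP on geometries from B3LYP-D3(BJ)/def2-SVP in the gas phase and a barrier is counted from the separated molecules. On the barriers, the blind forecast that the nitro-bearing carbon at nitrogen path would have the lower barrier does not hold: the barrier in electronic energy above the separated molecules at ωB97M-V/def2-TZVP//B3LYP-D3(BJ)/def2-SVP in the gas phase on the nitro-bearing carbon at nitrogen path, 6.1 kcal/mol, and that on the nitro-bearing carbon at carbon path, 6.5 kcal/mol, are about the same.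

Next, the saddle points themselves. How far along are the new bonds on each path? On both paths the reacting atoms form a ring of five atoms there. Charges are IAO charges and bond orders are Wiberg bond orders in the IAO basis, at B3LYP-D3(BJ)/def2-SVP. The transition state is early in both paths. Take the two new bonds of path one: C1-C3 has covered 33% of the way to its product bond order at the transition state of the nitro-bearing carbon at nitrogen path, and N7-C8 has covered 18% of the way to its product bond order. Now the two new bonds of path two: C1-C8 has covered 25% of the way to its product bond order at the transition state of the nitro-bearing carbon at carbon path, and N7-C3 has covered 29% of the way to its product bond order. Within that pair, at the transition state of the nitro-bearing carbon at carbon path, N7-C3 and C1-C8 are about equally far along.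

Now the charges. The two paths are about the same in the charge on C1 and the charge on N7, all at the transition state. The alkene carbons get their own look: path one has C3 with a charge of -0.13 e at the transition state of the nitro-bearing carbon at nitrogen path and C8 with a charge of 0.03 e. Path two has C8 with a charge of 0.01 e at the transition state of the nitro-bearing carbon at carbon path and C3 with a charge of -0.10 e.

Back to the climb from the separated molecules. The barrier in electronic energy above the separated molecules at ωB97M-V/def2-TZVP//B3LYP-D3(BJ)/def2-SVP in the gas phase of the nitro-bearing carbon at carbon path and that of the nitro-bearing carbon at nitrogen path lie 0.4 kcal/mol apart, which counts as about the same. The nitro-bearing carbon at nitrogen path and the nitro-bearing carbon at carbon path lie too close to name a winner.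

The two products are regioisomers, with the nitro-bearing carbon joined to N7 in one and to C1 in the other. For their energies, the reaction energy in electronic energy between the separate, relaxed molecules of the two sides at ωB97M-V/def2-TZVP//B3LYP-D3(BJ)/def2-SVP in the gas phase on the nitro-bearing carbon at carbon path, -66.5 kcal/mol, is higher than that on the nitro-bearing carbon at nitrogen path, -71.5 kcal/mol. For the barriers on the level of the geometries, the barrier in electronic energy above the separated molecules at B3LYP-D3(BJ)/def2-SVP in the gas phase on the nitro-bearing carbon at nitrogen path, 2.2 kcal/mol, and that on the nitro-bearing carbon at carbon path, 3.1 kcal/mol, are about the same.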